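A: Take the groups around the reacting atoms: `C1CN(CCN1C)c1nc2n(C)c(c(-c3c(cc(N(C(C(C)(C)C)=O)C[CH:4]=[CH2:3])[c:2]c3Cl)Cl)cc2cn1)=O>>Cn1c(=O)c(cc2cnc(nc21)N1CCN(C)CC1)-c1c(Cl)[c:2]2c(N(C(C(C)(C)C)=O)C[C@H:4]2[CH2:3])cc1Cl`. In the reactant, C2 is the arene carbon with the open valence. One neighbouring ring carbon bears a chlorine, and the other bears the amide nitrogen. That nitrogen carries the pivaloyl group and the allyl arm, whose internal carbon C4 is doubly bonded to the terminal carbon C3.

B: Which bonds change?

A: C4-C2 forms. C3-C4 becomes single, and C3 carries the open valence in the product. The drawing shows a five-membered ring closure by an aryl radical on an allyl group.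

B: What did the forecaster make of that?

A: The forecaster reasoned that the aryl radical was very reactive because its unpaired electron sat in an in-plane orbital with substantial s character. The forecaster argued that the pivaloyl group would push the allyl arm close to that orbital. It expected a strongly exothermic step, and it expected an early transition state with a long forming bond. The forecaster expected the barrier to include the cost of reaching the reactive arrangement.

B: How long is the forming bond in the calculation?

A: The optimised structure shows C4-C2 of length 2.33 Å at the saddle point, with C3-C4 at 1.34 Å at the saddle. For comparison, the computation returns C3-C4 at 1.32 Å at the path's start and C3-C4 measuring 1.48 Å at the path's product end, beside C4-C2 at 1.52 Å in the path's last minimum. The blind guess of 2.30 Å for C4-C2 in the transition structure proved 0.03 Å too short.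

B: And how high is the barrier?

A: The origin of structures and energies is a neural network potential, OrbMol v2. Barriers start from the path's first minimum, in gas-phase electronic energy. The climb comes out as a 2.2 kcal/mol barrier. The blind forecast of 5.5 kcal/mol for the barrier ended up 3.3 kcal/mol too high. The barrier rests on one initial conformer.

B: Where does the step finish?

A: The calculation gives a reaction energy of -34.7 kcal/mol, between the minima at either end. The potential was fitted to ωB97M-V with def2-TZVPD.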